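Notes to self, azide plus alkyne. Begin with the groups on the reacting atoms. The azide `[N-:1]=[N+:3]=[N:5]c1cccc(Cl)c1` carries a benzene ring on N5, and that ring has a chlorine meta to the azide chain. N3 is the middle nitrogen of the chain, with the formal plus charge, and N1 is the terminal nitrogen, with the formal minus charge and no substituent. The alkyne `[CH:4]#[C:2]COC` has a methoxymethyl group on C2, so a methylene links the triple bond to the ether oxygen. C4 is the terminal alkyne carbon and bears only its hydrogen. As drawn, C2-C4 is the triple bond and N3-N1 is the double bond to the terminal nitrogen.

The reaction as drawn, with labels: `Clc1cccc([N:5]=[N+:3]=[N-:1])c1.COC[C:2]#[CH:4]>>COC[c:2]1[n:5](-c2cccc(Cl)c2)[n:3][n:1][cH:4]1`. Two bonds form, N5-C2 and N1-C4. On the right-hand side, the product `COC[c:2]1[cH:4][n:1][n:3][n:5]1-c1cccc(Cl)c1` holds a five-membered ring of three nitrogens and two carbons. The aryl group stays on N5 and the methoxymethyl group stays on C2, and these two ring atoms are neighbours, joined by the new bond. C4 keeps its hydrogen and is bonded to N1 in the ring. N3 sits between N5 and N1. The step drawn here, read from left to right, is a 1,3-dipolar cycloaddition of an azide to an alkyne.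

Three things are open: the place of the transition state, its height, and the energy between the two ends of the path. Conventions for these notes: what follows is electronic energy at B3LYP-D3(BJ)/def2-SVP in the gas phase, with each barrier counted from the complex of the two partners, wherever nothing else is named. On bonds, bond orders are Wiberg bond orders in the IAO basis. The path runs in one stage.

Two distances to watch along the path: N5-C2 and N1-C4. At 24% of the stretch of the path in which the bonds change, the electronic energy at B3LYP-D3(BJ)/def2-SVP in the gas phase is 16.7 kcal/mol above the complex of the two partners, with N5-C2 at 2.32 Å (bond order 0.19), N1-C4 at 2.17 Å (0.26).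

Where does the transition state lie? The transition state is reached at 30% of the stretch of the path in which the bonds change. How high is it? The climb comes out as a barrier of 17.2 kcal/mol at B3LYP-D3(BJ)/def2-SVP in the gas phase, in electronic energy, above the complex of the two partners. Beside it stands a barrier of 22.5 kcal/mol at ωB97M-V/def2-TZVP//B3LYP-D3(BJ)/def2-SVP in the gas phase, in electronic energy, above the complex of the two partners. Is this transition state early or late? Early or late is judged here by the bond orders: on average the two forming bonds have come 23% of their way at the transition state (early under 40%, late over 60%), which makes it early; the place on the way, in per cent of the stretch, is a second measure.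

Where do N5-C2 and N1-C4 stand further down the path? At 98% of the stretch of the path in which the bonds change, the electronic energy at B3LYP-D3(BJ)/def2-SVP in the gas phase is 52.8 kcal/mol below the complex of the two partners, with N5-C2 at 1.49 Å (bond order 1.13), N1-C4 at 1.38 Å (1.29). From the point at 98% of that stretch the energy has 14.0 kcal/mol yet to fall to the minimum at the product end of the path. The calculation gives a -66.8 kcal/mol reaction energy at B3LYP-D3(BJ)/def2-SVP in the gas phase, in electronic energy, between the minima at the two ends of the path.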